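`Cn1cc(C(F)(F)F)[n:5][c:1]1[N:6]=[N+:4]=[N-:8]`

You can read the groups straight off the drawing. C1 of this imidazole carries the azide group through N6, and that chain runs on through N4 to its end atom, N8. On one side of C1 stands a ring nitrogen bearing the methyl group. On the other side stands N5, a ring nitrogen with no substituent of its own. The ring carbon next to N5 carries the trifluoromethyl group, and the remaining ring carbon bears a hydrogen. The step as drawn is `Cn1cc(C(F)(F)F)[n:5][c:1]1[N:6]=[N+:4]=[N-:8]>>Cn1cc(C(F)(F)F)[n:5]2[c:1]1[n:6][n:4][n:8]2`.

The step drawn here, read from left to right, is an azide-tetrazole ring closure.

Which atoms have to meet? N8, at the end of the azide chain, meets N5 in the ring, and N5-N8 is the one new bond of the step. Does any bond break? None does as drawn: each atom keeps the neighbours it had and N8 adds N5 to them. What happens at C1? C1-N6 starts as a plain single link between the ring and the chain, and it gains double-bond character as it becomes part of a ring. N4 and N8 remain bonded to each other, and so do N5 and C1. What about the formal charges? The reactant is drawn with a plus on N4 and a minus on N8, and the product is drawn with no charges at all. The product has a new ring of five atoms, four nitrogens and one carbon, fused to the imidazole through N5-C1, and N5 now bears N8 as its third neighbour.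

Electronic energies in the gas phase, barriers from the reactant at its lowest located minimum; both levels on geometries from B3LYP-D3(BJ)/def2-SVP. From B3LYP-D3(BJ)/def2-SVP to B3LYP-D3(BJ)/def2-TZVP this step's barrier goes from 27.6 kcal/mol to 27.3 kcal/mol: by -0.3 kcal/mol. Among the 355 steps of its class computed alike the median move is -0.1 kcal/mol; between -0.5 kcal/mol and +0.7 kcal/mol lie eight of ten: this step lies inside that span. Between B3LYP-D3(BJ)/def2-SVP and B3LYP-D3(BJ)/def2-TZVP the class's median move is small, -0.1 kcal/mol: on a next step of this class computed alike it is the allowance that counts: 0.8 kcal/mol around the barrier at B3LYP-D3(BJ)/def2-SVP with the median added, as in eight of ten or more of these steps. For this step too the sum came within the allowance: 27.5 kcal/mol, 0.2 kcal/mol from its barrier at B3LYP-D3(BJ)/def2-TZVP.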